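In `COCc1cccc([C:6]#[N+:7][S-:3])c1.C[CH:1]=[CH2:8]>>COCc1cccc([C:6]2=[N:7][S:3][CH2:8][C@H:1]2C)c1` the bonds to be made are C6-C1 and S3-C8, and the two bonds that give up bond order are C6-N7 and C1-C8. As drawn, from left to right, this step is a 1,3-dipolar cycloaddition of a nitrile sulfide to an alkene. The aryl partner is a benzene ring with two groups meta to each other: a methoxymethyl group and a straight chain of C6, N7 and S3, attached to the ring through C6. C6 is triple-bonded to N7, and N7 is singly bonded to S3, the end atom of the chain. As drawn, N7 carries a formal positive charge and S3 a formal negative charge, so the chain has no net charge. C6 bears no hydrogen; its two neighbours are the ring carbon and N7. The other partner is propene. C1 is its inner carbon, with one hydrogen and the methyl group, and C8 is its outer end, a methylene carbon. C1 and C8 share the double bond. The pairing is set by the labels: C6 bonds to C1, the carbon with the methyl group, and S3 bonds to C8, the methylene end. C6-N7 drops to a double bond, and C1-C8 drops to a single bond. The nitrogen-sulfur bond is drawn single on both sides. The product has a new five-membered ring of C6, N7, S3, C8 and C1, and it carries no formal charges; C6 now bears the aryl group, the double bond to N7 and the new bond to C1, C1 bears the methyl group and one hydrogen and is drawn with a defined configuration, and C8 is a methylene carbon bonded to S3. Gas phase, electronic energies, barriers from the separated molecules; the geometries come from B3LYP-D3(BJ)/def2-SVP. This step's barrier is 15.1 kcal/mol at B3LYP/def2-SVP and 5.8 kcal/mol at B3LYP-D3(BJ)/def2-SVP: it moves by -9.3 kcal/mol. The class's own record, 462 steps computed alike: a median move of -9.6 kcal/mol, eight of ten from -11.5 kcal/mol to -7.5 kcal/mol: this step lies inside that span. A next step of this class computed alike: its barrier at B3LYP/def2-SVP plus the class's median, give or take 2.1 kcal/mol, is what to expect at B3LYP-D3(BJ)/def2-SVP: it held in eight of ten or more of these steps. For this step the sum is 5.5 kcal/mol and the barrier at B3LYP-D3(BJ)/def2-SVP 5.8 kcal/mol: 0.3 kcal/mol apart, within the allowance; without the median added the miss is 9.3 kcal/mol; this step is itself among the 462 steps counted.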